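Bonds to make and break in `COC(=O)N[C:4](COC/[CH:7]=[CH:8]/[CH:5]=[CH2:3])=[CH2:1]>>COC(=O)N[C@:4]12COC[C@@H:7]1[CH:8]=[CH:5][CH2:3][CH2:1]2`: C3-C1 forms, C7-C4 forms, C3-C5 drops to a single bond, C8-C7 drops to a single bond, and C1-C4 drops to a single bond. The step drawn here, read from left to right, is an intramolecular Diels-Alder reaction.

The reactant `[CH2:3]=[CH:5]/[CH:8]=[CH:7]/COC[C:4](=[CH2:1])NC(=O)OC` is one open chain, and all of these atoms sit in it. The diene is the run C7, C8, C5, C3: C8-C7 and C3-C5 are drawn double, joined by C5-C8, which is drawn single and rises to a double bond. C3 is a terminal methylene carbon, C5 and C8 bear one hydrogen each, and C7 bears one hydrogen plus the tether. The dienophile is C1-C4. C1 is a terminal methylene carbon as well. C4 bears no hydrogen: its two other substituents are a nitrogen and the tether. That nitrogen carries one hydrogen and a methoxycarbonyl group. The tether from C4 to C7 is three atoms long: a methylene, the ether oxygen, a second methylene. C3-C1 joins the two methylene ends, and C7-C4 joins the two carbons that hold the tether.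

The product `COC(=O)N[C@@:4]12[CH2:1][CH2:3][CH:5]=[CH:8][C@H:7]1COC2` has a new six-membered carbocycle, C1, C3, C5, C8, C7, C4, with its one double bond at C5-C8. The tether closes a five-membered ring with the ether oxygen in it, sharing C7-C4 with the carbocycle. C4 now bears the nitrogen, a tether methylene, C1 and C7; C7 bears its hydrogen, the other tether methylene, C8 and C4.

On geometries from B3LYP-D3(BJ)/def2-SVP throughout: electronic energies in the gas phase, with barriers from the reactant at its lowest located minimum. Between B3LYP-D3(BJ)/def2-SVP and ωB97M-V/def2-TZVP this step's barrier moves by +5.1 kcal/mol: from 21.5 kcal/mol to 26.6 kcal/mol. Its class, 329 steps computed alike, has a median of +5.0 kcal/mol for that change, with eight of ten from +4.1 kcal/mol to +6.1 kcal/mol: this step lies inside that span. The barrier at B3LYP-D3(BJ)/def2-SVP with the class's median added came within 1.1 kcal/mol of the barrier at ωB97M-V/def2-TZVP in eight of ten or more of these steps: allow for as much on a next step of the class. Held against this step: the sum, 26.5 kcal/mol, lies 0.1 kcal/mol from the barrier at ωB97M-V/def2-TZVP, 26.6 kcal/mol: inside the allowance.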